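Study note for later, on this step: `Cl[C:10]([CH:9]=[C:1]=[O:6])=[O:3].COC(=O)[CH:7]=[O:4]>>COC(=O)[C@@H:7]1[O:3][C:10](Cl)=[CH:9][C:1](=[O:6])[O:4]1`. The forecaster reasoned from the first look that O3, C10, C9 and C1 would act as one four-atom unit and the C7-O4 double bond as the two-atom unit. As drawn, from left to right, this step is a [4+2] cycloaddition of an alpha-oxoketene with a carbonyl compound to a 1,3-dioxin-4-one. Partner A is `[O:6]=[C:1]=[CH:9][C:10](=[O:3])Cl`, which bears C1, O3, O6, C9 and C10, and partner B is `COC(=O)[CH:7]=[O:4]`, which bears O4 and C7.

Reading the drawing: in partner A, C10 carries the chlorine and the double bond to O3, and C9 links it to C1, the central ketene carbon, which carries O6. In partner B, C7 carries the ester group and the double bond to O4. Two bonds form, O3-C7 and C1-O4, and the drawn product has a six-membered ring made of C7, O3, C10, C9, C1 and O4. O3-C10 drops to a single bond, C9-C1 drops to a single bond, C7-O4 drops to a single bond, and C10-C9 gains double-bond character.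

Back to the forecaster. It reasoned that C1 should be strongly electrophilic and that the chlorine on C10 would make it more so. The forecaster expected O4 to be the natural nucleophile, so C1-O4 should have come a good way toward a full bond at the saddle point. The forecaster reasoned that O3 would be a weak nucleophile and that the ester group would make C7 electrophilic. O3-C7 should still lag and stay long at the saddle point. The forecaster judged the closure to be facile since a stable six-membered ring would be gained and the aldehyde would be a good acceptor. It guessed a barrier from the pre-reaction complex on those grounds. The forecaster concluded that one bond advanced and one hardly begun would place the transition state between the extremes, central.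

Now the calculation. The path runs in one stage. How high is the climb? Barriers are counted from the complex of the two partners; unless something else is named they are given in electronic energy, in the gas phase, at PBE0-D3(BJ)/def2-TZVP//B3LYP-D3(BJ)/def2-SVP. On the geometries optimised at B3LYP-D3(BJ)/def2-SVP, the saddle point's and those of the minima on both sides, the barrier in electronic energy above the complex of the two partners in the gas phase comes to 7.4 kcal/mol at B3LYP-D3(BJ)/def2-SVP, 8.0 kcal/mol at B3LYP/6-31G(d), 8.4 kcal/mol at B3LYP-D3(BJ)/def2-TZVP, 9.6 kcal/mol at ωB97M-V/def2-TZVP and 5.4 kcal/mol at PBE0-D3(BJ)/def2-TZVP. The blind forecast of 12.0 kcal/mol for the barrier in electronic energy above the complex of the two partners at PBE0-D3(BJ)/def2-TZVP//B3LYP-D3(BJ)/def2-SVP in the gas phase came out 6.6 kcal/mol too high. Overall the calculation has a reaction energy in electronic energy between the minima at the two ends of the path at PBE0-D3(BJ)/def2-TZVP//B3LYP-D3(BJ)/def2-SVP in the gas phase that comes to -20.6 kcal/mol.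

What goes into the saddle point? The calculation charges 20.4 kcal/mol of electronic energy to distort partner A into its transition-state shape at B3LYP-D3(BJ)/def2-SVP in the gas phase. Partner B needs 5.4 kcal/mol of electronic energy to distort partner B into its transition-state shape at B3LYP-D3(BJ)/def2-SVP in the gas phase. Against those stands an electronic interaction energy of -26.6 kcal/mol between the two distorted partners at the transition state at B3LYP-D3(BJ)/def2-SVP in the gas phase. For the frontier orbitals, the gap from the HOMO of partner B to the LUMO of partner A at B3LYP-D3(BJ)/def2-SVP, 5.1 eV, is smaller than the gap from the HOMO of partner A to the LUMO of partner B at B3LYP-D3(BJ)/def2-SVP, 5.4 eV.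

Next, the geometry. The optimised saddle point has O3-C7 measuring 2.00 Å at the transition state. The forecast of 2.30 Å for O3-C7 came out 0.30 Å too long. The other new bond appears as C1-O4 measuring 1.86 Å. The forecast of 1.78 Å for C1-O4 came out 0.08 Å too short, which counts as a hit. For scale, the path ends with O3-C7 measuring 1.43 Å at the product end of the path and C1-O4 measuring 1.39 Å.

How far have the bonds come? The bond orders are of Wiberg's kind, in the IAO basis and the charges are IAO charges, at B3LYP-D3(BJ)/def2-SVP. The new bonds stand at O3-C7 with a bond order of 0.28 at the transition state and C1-O4 with a bond order of 0.37. Within partner A the same structure has C10-C9 with a bond order of 1.33, O3-C10 with a bond order of 1.53 and C9-C1 with a bond order of 1.32. Beyond those come O6-C1 with a bond order of 2.04 in partner A and C7-O4 with a bond order of 1.58 in partner B. Between the molecules, partner A has taken up 0.06 e of charge at the transition state, and partner B has given up 0.06 e of charge at the transition state. In terms of progress, O3-C7 has made 31% of its change in bond order at the transition state, and C1-O4 has made 37% of its change in bond order. On average the two forming bonds stand at 34% of their change in bond order, with a synchronicity of 0.90 at the transition state. The blind forecast that the transition state would be central does not hold: the transition state is early.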